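`CS[C:4]([O:1][C@@H:2](CC1OCCO1)[CH2:3]C)=[S:7]>>C/[CH:3]=[CH:2]\CC1OCCO1.CS[C:4](=[O:1])[SH:7]`

`COC(=O)CC[C@@H:2]([CH2:3]C)[O:1][C:4](SC)=[S:7]>>COC(=O)CC/[CH:2]=[CH:3]\C.CS[C:4](=[O:1])[SH:7]`

As drawn, from left to right, either reaction is a Chugaev elimination.

The 1,3-dioxolan-2-yl member and the (methoxycarbonyl)methyl member share the same working end: a secondary alcohol carbon, C2, carries O1 of a methyl xanthate, whose central carbon C4 bears the thione sulfur S7 and a methylthio group. C3 stands next to C2, carries a methyl group and holds the hydrogen H3 that is taken. In both reactions S7 picks up H3: the H3-S7 bond forms, while the H3-C3 bond and the C2-O1 bond break. C3-C2 rises to a double bond, O1-C4 rises to a double bond, and C4-S7 drops to a single bond. The reacting atoms form a ring of six atoms: H3, S7, C4, O1, C2 and C3. The one change lies on the other side of C2, which also carries a methylene carbon. In the 1,3-dioxolan-2-yl member that methylene holds a 1,3-dioxolan-2-yl group, a five-membered ring with two oxygens; in the (methoxycarbonyl)methyl member it holds a (methoxycarbonyl)methyl group, a second methylene ending in a methyl ester. Either group stands one carbon away from C2, on no reacting atom and next to none. Each reaction gives an alkene with the double bond between C3 and C2, plus the same small fragment: a carbonyl at C4, a methylthio group, and S7 as a thiol sulfur carrying the former H3.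

The barriers are given at B3LYP-D3(BJ)/def2-SVP, in the gas phase, all of them; both kinds of energy are computed on one set of geometries, optimised at B3LYP-D3(BJ)/def2-SVP, with the harmonic frequencies from there; the two barriers have the same kind of zero: the reactant at its lowest located minimum; no lower barrier is named where the two lie within 1.0 kcal/mol; a free energy here means 298.15 K and an ideal gas at 1 atm for every molecule.

In electronic energy the barrier is 37.9 kcal/mol for the 1,3-dioxolan-2-yl member and 36.3 kcal/mol for the (methoxycarbonyl)methyl member: the two lie 1.6 kcal/mol apart, and the (methoxycarbonyl)methyl member has the lower barrier.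

The 1,3-dioxolan-2-yl member comes to a barrier of 33.2 kcal/mol in free energy, the (methoxycarbonyl)methyl member to one of 30.9 kcal/mol, a gap of 2.3 kcal/mol with the (methoxycarbonyl)methyl member as the lower.

The 1,3-dioxolan-2-yl member's barrier moves by -4.7 kcal/mol from electronic energy to free energy, the (methoxycarbonyl)methyl member's by -5.4 kcal/mol; the gap between the two, counted as the (methoxycarbonyl)methyl member's barrier less the 1,3-dioxolan-2-yl member's, changes from -1.6 kcal/mol to -2.3 kcal/mol, by 0.7 kcal/mol.

Across 117 counted pairs of 137 reactions in this class, a gap moves by 0.7 kcal/mol in the median where a barrier moves by 5.1 kcal/mol (sizes alone), and by 1.3 kcal/mol or less in eight pairs of ten; counted over the 85 pairs whose gap is called in electronic energy: the same order in free energy in 71, the other order in none, too close to call in 14; this pair is among those counted.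

When a further pair of the class is taken up, carry the gap over from electronic energy to free energy unchanged and allow 1.3 kcal/mol, which covers eight cases of ten; a barrier by itself moves by 5.1 kcal/mol in the median, at least twice as far as a gap (0.7 kcal/mol); what is counted is what the change of the kind of energy does to a pair's gap, not the error of the harmonic treatment.

For this pair the gap's move is 0.7 kcal/mol: within the 1.3 kcal/mol that covers eight cases of ten; the order of the two holds, with the (methoxycarbonyl)methyl member the lower in electronic energy as in free energy.

How often such an estimate holds was counted on some computed cases of the class; for further cases it may hold less often.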